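I start with what is drawn. The reactant is `C/[C:4](=[N:8]/O)[CH2:6][C:7](=O)[OH:9]`. C4 carries a methyl group and is doubly bonded to N8. N8 carries a hydroxyl group. C4 is also joined to the methylene carbon C6, and C6 is joined to the carboxyl carbon C7. C7 has one doubly bonded oxygen and the oxygen O9, which bears H9.

Now the products. They are `C[C:4]([NH:8]O)=[CH2:6]` and `O=[C:7]=[O:9]`. I compare the two sides bond by bond. N8-H9 forms. O9-H9 breaks. C6-C7 breaks. C7-O9 rises to a double bond. C6-C4 rises to a double bond. C4-N8 drops to a single bond. I count the atoms involved: H9, O9, C7, C6, C4, N8. At the transition state the reacting atoms form a ring of six atoms.

What would one expect from the structures alone? The forecaster reasoned that the nitrogen lone pair should accept the acid hydrogen readily. It reasoned that the product of the carbon-carbon cleavage would be only weakly stabilised, and that the hydroxyl group on nitrogen would pull density away. The forecaster concluded that the barrier should lie somewhat above that of the related keto acid. On sequence, the forecaster pictured the hydrogen leaving oxygen while the new bond to nitrogen would become short only once the hydrogen was past its midpoint. O9-H9 was therefore expected to change before N8-H9. The forecaster thought that the saddle point would sit near the middle of the path. It reasoned that the descent would be continuous, so the path should have one stage.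

Now I walk the path. I need my conventions. For the energies, the level is B3LYP-D3(BJ)/def2-SVP in the gas phase and the energies are given in electronic energy, unless something else is named; a barrier is counted from the minimum at the reactant end of the path. For the bonds, by bond order is meant the Wiberg bond order in the IAO basis.

I pick a point on the climb and look at where H9 stands between O9 and N8, and at the link from C6 to C7. There, at 26% of the stretch of the path in which the bonds change the electronic energy at B3LYP-D3(BJ)/def2-SVP in the gas phase is 32.9 kcal/mol above the minimum at the reactant end of the path, with N8-H9 at 1.48 Å (bond order 0.20), O9-H9 at 1.06 Å (0.63), C6-C7 at 1.81 Å (0.71).

Next question: where is the top? The transition state lies at 39% of the stretch of the path in which the bonds change. The position, then: the blind forecast that the transition state would be central holds: judged by how far the bond changes have come, the transition state is central.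

How high is it? The path's summit gives a barrier in electronic energy above the minimum at the reactant end of the path at B3LYP-D3(BJ)/def2-SVP in the gas phase that comes to 42.8 kcal/mol. Single points on the same geometries yield a barrier in electronic energy above the minimum at the reactant end of the path at ωB97M-V/def2-TZVP//B3LYP-D3(BJ)/def2-SVP in the gas phase that comes to 46.0 kcal/mol. On the height, the blind forecast of 28.0 kcal/mol for the barrier in electronic energy above the minimum at the reactant end of the path at B3LYP-D3(BJ)/def2-SVP in the gas phase came out 14.8 kcal/mol too low.

What about the two bonds to H9? N8-H9 reaches half of its change at 36% of the stretch of the path in which the bonds change. O9-H9 reaches half of its change at 36% of that stretch. Regarding their sequence, the blind forecast that O9-H9 would change before N8-H9 along the path stays open: the calculation does not settle it.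

I move on to the far side of the top. I look again at H9 and at the departing carbon dioxide. Here, at 75% of the stretch of the path in which the bonds change the electronic energy at B3LYP-D3(BJ)/def2-SVP in the gas phase is 29.2 kcal/mol above the minimum at the reactant end of the path, with N8-H9 at 1.03 Å (bond order 0.84), O9-H9 at 1.91 Å (0.05), C6-C7 at 2.15 Å (0.21).

One thing is left, the shape of the whole profile. The blind forecast that the path would run in one stage holds: the path has a single stage.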